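Question: in the step `O=[C:7]1[CH2:4][CH2:1][C@@H:8]1c1ncco1>>O=[C:7]=[CH2:4].c1coc([CH:8]=[CH2:1])n1`, what becomes of the bonds C4-C1 and C8-C7, and what barrier do two kinds of calculation give for this step, set beside other steps of its class?

As drawn, from left to right, this step is a [2+2] cycloreversion of a cyclobutanone to a ketene and an alkene.

C4-C1 and C8-C7 have to break, and C4-C7 and C1-C8 each rise to a double bond. The two bonds that break share no atom: they are opposite edges of the ring, and the two bonds that rise to double bonds are the remaining edges. No hydrogen changes place, and the oxygen stays on C7.

The reactant `O=[C:7]1[CH2:4][CH2:1][C@@H:8]1c1ncco1` is a cyclobutanone, a four-membered ring of carbon atoms that holds a ketone group. C7 is the carbonyl carbon. C4 and C1 are methylene carbons, each with two hydrogens and no substituent. C8 bears one hydrogen and an oxazole ring, and it is the one stereocentre of the reactant as drawn. The ring runs from C7 to C4, on to C1 and C8, and back to C7, so the substituted carbon C8 is bonded directly to the carbonyl carbon. The oxazole is a five-membered ring that holds one nitrogen and one oxygen, and it is joined to C8 through its carbon between those two atoms. Its atoms carry no labels, and none of its bonds stand among those that change.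

The two fragments are the ketene `[CH2:4]=[C:7]=O`, with C7 bearing the oxygen and C4 its two hydrogens, and the alkene `[CH2:1]=[CH:8]c1ncco1`, with C1 as a methylene end and C8 bearing its hydrogen and the oxazole, no longer a stereocentre.

On geometries from B3LYP-D3(BJ)/def2-SVP throughout: electronic energies in the gas phase, with barriers from the reactant at its lowest located minimum.

The barrier of this step: 51.1 kcal/mol at M06-2X/def2-TZVP; 53.6 kcal/mol at ωB97M-V/def2-TZVP; the move, +2.5 kcal/mol.

Among the 43 steps of its class computed alike the median move is +2.3 kcal/mol; between +1.9 kcal/mol and +3.2 kcal/mol lie eight of ten: this step lies inside that span.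

Add the class's median to a barrier at M06-2X/def2-TZVP: in eight of ten or more of these steps the sum lay within 0.9 kcal/mol of the barrier at ωB97M-V/def2-TZVP; on a next step of the class allow for as much.

This step's own sum, 53.4 kcal/mol, misses its barrier at ωB97M-V/def2-TZVP by 0.2 kcal/mol: within the allowance; with nothing added the two barriers lie 2.5 kcal/mol apart; this step is one of the 43 steps counted.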